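Bonds to make and break, straight off the drawing: `CC(=O)[CH:8]=[N+:3]=[N-:4].CS(=O)(=O)/[N:5]=[CH:6]/C>>CC(=O)[C@@H:8]1[N:3]=[N:4][N:5](S(C)(=O)=O)[C@H:6]1C`. The step drawn here, read from left to right, is a 1,3-dipolar cycloaddition of a diazo compound to an imine. Two new single bonds on the product side: C8-C6 forms between the diazo carbon and the imine carbon, and N4-N5 forms between the end nitrogen of the diazo group and the imine nitrogen. Nothing is cut away, since every atom of both reactants ends up in the one product. C8-N3 drops to a single bond, and C6-N5 drops to a single bond. Left side, the first molecule is a diazo ketone: C8 carries one hydrogen and an acetyl group and is double-bonded to N3, which has the formal plus charge, while N4 has the formal minus charge. The other molecule is an imine with its double bond between N5 and C6; N5 carries a methanesulfonyl group, and C6 carries a methyl group and one hydrogen. Right side, one neutral molecule: a triazoline, a five-membered ring running C8, N3, N4, N5, C6 and back to C8, with a double bond between N3 and N4. C8 and C6 are both stereocentres as drawn.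

The two levels differ in how the energy is computed, not in the structures: the geometries are those of B3LYP-D3(BJ)/def2-SVP; electronic energies in the gas phase are used throughout; reaction energies are differences between the separate, relaxed molecules of the two sides. From M06-2X/def2-TZVP to ωB97M-V/def2-TZVP this step's reaction energy goes from -13.3 kcal/mol to -17.5 kcal/mol; that is a shift of -4.2 kcal/mol. Among the 68 steps counted for this class, the shift has its median at -3.7 kcal/mol; -4.2 kcal/mol to -2.9 kcal/mol holds eight of ten; among those counted, this step lies at the lower end of that span. With a further step of this class in hand, the reaction energy at ωB97M-V/def2-TZVP is estimated as the one at M06-2X/def2-TZVP less 3.7 kcal/mol, with a margin of 0.8 kcal/mol, as far as that span reaches from the median; it is the shift's spread that the margin measures: how near either level comes to the true value is another matter. For this step the rule yields -13.3 kcal/mol less 3.7 kcal/mol, that is -17.0 kcal/mol; at ωB97M-V/def2-TZVP the calculation gives -17.5 kcal/mol; the difference, 0.5 kcal/mol, is inside the margin.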